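Which carbon of the alkene bonds to which nitrogen of the azide when these two molecules meet, and how high is the barrier each way?

Let us begin with the drawings. The azide is `COC(=O)[N:7]=[N+:2]=[N-:3]`. Its N7 carries the ester group, N2 stands in the middle of the chain with a formal plus charge, and N3 is the bare terminal nitrogen with a formal minus charge. The alkene is `CO[C:1](C)=[CH2:9]`. Its C1 carries a methoxy group and a methyl group, while C9 is a methylene end. Each end of the azide chain can reach each end of the double bond, and that gives us a fork.

On the path called substituted carbon at substituted nitrogen, the carbon with the two groups goes to the nitrogen with the ester group: N7-C1 forms and N3-C9 forms, as drawn in `COC(=O)[N:7]=[N+:2]=[N-:3].CO[C:1](C)=[CH2:9]>>COC(=O)[N:7]1[N:2]=[N:3][CH2:9][C@@:1]1(C)OC`. On the path called substituted carbon at terminal nitrogen, the pairs are swapped: N7-C9 forms and N3-C1 forms, as drawn in `COC(=O)[N:7]=[N+:2]=[N-:3].CO[C:1](C)=[CH2:9]>>COC(=O)[N:7]1[N:2]=[N:3][C@@:1](C)(OC)[CH2:9]1`. Either way the product ring holds five atoms: N7, N2, N3 and the two alkene carbons. On both paths C1-C9 drops to a single bond, and N7-N2 drops to a single bond as well.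

What would one expect from the structures alone? The forecaster reasoned that the ester group would drain electron density from the azide. It reasoned that the methoxy group would push density onto C9. The forecaster judged that C9 would be the nucleophilic end of the alkene and that N3 would be the electrophilic end of the azide. It reasoned that the best match of orbitals would pair C9 with N3 and C1 with N7. The forecaster thought that the other pairing would mismatch the orbitals. The forecaster expected that the substituted carbon at substituted nitrogen path would have the lower barrier. It guessed a size for the gap between the two barriers as well.

Unless the sentence names something else, read every energy as electronic energy at ωB97M-V/def2-TZVP on geometries from B3LYP-D3(BJ)/def2-SVP in the gas phase and every barrier as measured from the separated molecules. The blind forecast that the substituted carbon at substituted nitrogen path would have the lower barrier holds: the barrier in electronic energy above the separated molecules at ωB97M-V/def2-TZVP//B3LYP-D3(BJ)/def2-SVP in the gas phase on the substituted carbon at terminal nitrogen path, 27.3 kcal/mol, is higher than that on the substituted carbon at substituted nitrogen path, 19.0 kcal/mol. The size of the gap comes next: the blind forecast of 4.0 kcal/mol for the gap by which the substituted carbon at substituted nitrogen path would lie below the other, both barriers taken in electronic energy above the separated molecules at ωB97M-V/def2-TZVP//B3LYP-D3(BJ)/def2-SVP in the gas phase, came out 4.3 kcal/mol too small. Setting the two paths side by side, the substituted carbon at substituted nitrogen path is favoured over the substituted carbon at terminal nitrogen path, of the paths computed, and the barrier in electronic energy above the separated molecules at ωB97M-V/def2-TZVP//B3LYP-D3(BJ)/def2-SVP in the gas phase of the substituted carbon at terminal nitrogen path lies 8.3 kcal/mol above that of the substituted carbon at substituted nitrogen path.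

Now look at where each path ends. The two rings are `COC(=O)N1N=NC[C@@]1(C)OC` and `COC(=O)N1C[C@](C)(OC)N=N1`. For these products, the reaction energy in electronic energy between the separate, relaxed molecules of the two sides at ωB97M-V/def2-TZVP//B3LYP-D3(BJ)/def2-SVP in the gas phase on the substituted carbon at substituted nitrogen path, -29.2 kcal/mol, and that on the substituted carbon at terminal nitrogen path, -28.6 kcal/mol, are about the same.

Let us go back to the transition states, where the reacting atoms form a ring of five atoms on each path. Before we follow the bonds, one convention: the bond orders are of Wiberg's kind, in the IAO basis, at B3LYP-D3(BJ)/def2-SVP. Take the substituted carbon at substituted nitrogen path and its two forming bonds. N7-C1 has made 18% of its change in bond order at the transition state of the substituted carbon at substituted nitrogen path, and N3-C9 has made 42% of its change in bond order. At the transition state of the substituted carbon at substituted nitrogen path, N3-C9 is further along than N7-C1.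

Now turn to the other path, with its own pair of forming bonds. N7-C9 has made 35% of its change in bond order at the transition state of the substituted carbon at terminal nitrogen path, and N3-C1 has made 33% of its change in bond order.

A single number describes how evenly the two bonds of a path share their change, the synchronicity, and the synchronicity at the transition state of the substituted carbon at terminal nitrogen path, 0.97, is larger than that at the transition state of the substituted carbon at substituted nitrogen path, 0.60. Next, ask how far each transition state has come as a whole: the mean share of their change in bond order that the two forming bonds have made at the transition state of the substituted carbon at substituted nitrogen path, 30%, and that at the transition state of the substituted carbon at terminal nitrogen path, 34%, are about the same. On the position along the path, the transition state is early in both paths.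

Finally, the level that supplied the geometries has its say: the barrier in electronic energy above the separated molecules at B3LYP-D3(BJ)/def2-SVP in the gas phase on the substituted carbon at substituted nitrogen path, 10.6 kcal/mol, is lower than that on the substituted carbon at terminal nitrogen path, 19.6 kcal/mol.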